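Methyl, phenyl and trifluoromethyl groups sit directly on the reacting atoms of the reaction `C[C:6]#[N+:2][N-:4]c1ccccc1.C[C:3]#[C:7]C(F)(F)F>>C[c:6]1[n:2][n:4](-c2ccccc2)[c:7](C(F)(F)F)[c:3]1C`. As drawn, from left to right, this step is a 1,3-dipolar cycloaddition of a nitrile imine to an alkyne. In the nitrile imine `C[C:6]#[N+:2][N-:4]c1ccccc1` the reacting atoms are the two ends of a chain of three atoms, C6, N2 and N4. C6 carries a methyl group and is joined by a triple bond to N2, which bears a formal positive charge. N4, bonded to N2, bears a formal negative charge and a phenyl group. The alkyne `C[C:3]#[C:7]C(F)(F)F` has a different group at each end of its triple bond: C3 carries a methyl group and C7 a trifluoromethyl group. Two bonds form between the partners as drawn: C6-C3 joins the two methyl-bearing carbons, and N4-C7 joins the phenyl-bearing nitrogen to the trifluoromethyl-bearing carbon. C6-N2 and C3-C7, each triple as drawn in its reactant, stand as ring bonds in the product. That product, `C[c:6]1[n:2][n:4](-c2ccccc2)[c:7](C(F)(F)F)[c:3]1C`, is a neutral molecule with a new five-membered ring of three carbons and two nitrogens, and the formal charges of the nitrile imine are gone from it. N2 bears no group in the ring, while each of the other four ring atoms bears one. The geometries come from B3LYP-D3(BJ)/def2-SVP; the barriers, electronic energies in the gas phase, count from the complex of the two partners. Between B3LYP-D3(BJ)/def2-SVP and ωB97M-V/def2-TZVP this step's barrier moves by +1.6 kcal/mol: from 8.1 kcal/mol to 9.7 kcal/mol. In its class 121 steps are computed alike, median move +1.7 kcal/mol; eight of ten moves range from +0.7 kcal/mol to +2.5 kcal/mol: this step lies inside that span. On a next step computed alike the B3LYP-D3(BJ)/def2-SVP barrier and the class's median together estimate the barrier that ωB97M-V/def2-TZVP would give, allowance 1.0 kcal/mol: it held in eight of ten or more of these steps. Left as it stands, this step's 8.1 kcal/mol at B3LYP-D3(BJ)/def2-SVP lies 1.6 kcal/mol from its barrier at ωB97M-V/def2-TZVP; after the median is added the sum, 9.8 kcal/mol, stands 0.1 kcal/mol away, within the allowance. This step belongs to the 121 steps counted.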